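Consider the fragmentation `[H]/N=[C:4](N)/[C:8](C)=[C:6](/N)[CH:1]=[O:9]>>[O+:9]#[C-:1].C[C:8]#[C:6]N.[H]/N=[CH:4]\N`, in which one chain molecule gives three products. How high is the barrier, and how do C4-C8 and C4-H1 compare in progress at the transition state? The convention for the answer is this: barriers are counted from the minimum at the reactant end of the path; unless something else is named they are given in electronic energy, in the gas phase, at B3LYP-D3(BJ)/def2-SVP.

The solution starts from the drawn structures. In `[H]/N=[C:4](N)/[C:8](C)=[C:6](/N)[CH:1]=[O:9]` the aldehyde carbon C1 carries H1 and O9 and is attached to C6. The amidine carbon C4 is attached to C8. For the products `[C-:1]#[O+:9]`, `C[C:8]#[C:6]N` and `[H]/N=[CH:4]\N` to appear, C1-H1 breaks, C4-H1 forms, C4-C8 breaks and C6-C1 breaks. The atoms H1, C1, C6, C8 and C4 make up a ring of five at the transition state, and O9 stands outside that ring.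

The forecaster reasoned that two carbon-carbon bonds are given up for only one new bond to hydrogen and a stronger carbon-oxygen bond. It reasoned that turning the double bond of the chain into a triple bond is costly, and that the amino and amidine groups would help only slightly. The barrier was therefore expected to lie above those of ordinary pericyclic rearrangements. For the geometry, the forecaster pictured a hydrogen roughly midway between its two carbons, with the old bond expected to be stretched and the new one expected to be still long.

For the height of the saddle point, the calculation finds a 98.9 kcal/mol barrier in electronic energy above the minimum at the reactant end of the path at B3LYP-D3(BJ)/def2-SVP in the gas phase. The blind forecast of 62.0 kcal/mol for the barrier in electronic energy above the minimum at the reactant end of the path at B3LYP-D3(BJ)/def2-SVP in the gas phase came out 36.9 kcal/mol too low. The position of the hydrogen is the next question, and in the optimised structure C4-H1 at the transition state, 1.18 Å, is shorter than C1-H1, 1.64 Å. On the new bond to H1, the blind forecast of 1.50 Å for C4-H1 at the transition state came out 0.32 Å too long. The forecast of 1.32 Å for C1-H1 came out 0.32 Å too short.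

The remaining question concerns bond progress, and here by bond order is meant the Wiberg bond order in the IAO basis, by charge the IAO charge. By that count C4-C8 has covered 77% of the way to its product bond order at the transition state, and C4-H1 has covered 75% of the way to its product bond order. The other carbon-carbon bond has its own figure: C6-C1 has covered 38% of the way to its product bond order.

The answer: a barrier of 98.9 kcal/mol in electronic energy above the minimum at the reactant end of the path at B3LYP-D3(BJ)/def2-SVP in the gas phase; C4-C8 and C4-H1 equally far along at the transition state.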